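Bonds to make and break in `CC[C:1]#[N+:6][CH-:2][C:8](C)=[CH2:7]>>CC[C:1]1=[N:6][CH:2]=[C:8](C)[CH2:7]1`: C1-C7 forms.

As drawn, from left to right, this step is a 1,5-electrocyclisation of a C-vinyl nitrile ylide.

No bond is gone on the product side; the drawn orders of three bonds differ instead. C1-N6 is triple in the reactant and double in the product, C2-C8 rises to a double bond, and C8-C7 drops to a single bond.

Reactant: an open chain. C1 carries an ethyl group and is bonded to N6, which bears the formal plus charge. N6 is joined to C2, a carbon with one hydrogen and the formal minus charge. C2 is joined to C8, which carries a methyl group and is bonded to C7, a terminal methylene.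

Product: a five-membered ring of C1, N6, C2, C8 and C7, with no formal charges. At the new bond, C1 bears the ethyl group and no hydrogen, and C7 bears two hydrogens.

Reaction energies are differences between the reactant and the product, each at its lowest located minimum; the energies are electronic, in the gas phase; the geometries come from B3LYP-D3(BJ)/def2-SVP and stay the same at both levels.

The reaction energy of this step is -46.1 kcal/mol at M06-2X/def2-TZVP, -49.9 kcal/mol at ωB97M-V/def2-TZVP: a shift of -3.8 kcal/mol.

In this class, with 99 steps counted, shifts run from -4.2 kcal/mol to -3.2 kcal/mol in eight cases of ten, with a median of -3.9 kcal/mol; this step is among those counted and lies inside that span.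

Given a further step of the class, take 3.9 kcal/mol off its reaction energy at M06-2X/def2-TZVP to estimate the one at ωB97M-V/def2-TZVP, with a margin of 0.7 kcal/mol (how far that span reaches from its median); that margin is on the change of level alone.

This step by the rule: -46.1 kcal/mol less 3.9 kcal/mol comes to -50.0 kcal/mol; the calculation at ωB97M-V/def2-TZVP has -49.9 kcal/mol; the difference, 0.1 kcal/mol, is inside the margin.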